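`[NH2:8][NH:9][CH2:3][CH3:7]`

Start with the ring of atoms in which the bonds change: at the saddle point H8, N8, N9, C3 and C7 form a ring of five atoms. Drawn out, the reaction is `[NH2:8][NH:9][CH2:3][CH3:7]>>[H]/[N:8]=[NH+:9]\[CH2-:3].[CH4:7]`. The steps of one class all share one pattern of changing bonds between the same elements; in this step a carbon-hydrogen bond forms, a carbon-carbon bond breaks, a hydrogen-nitrogen bond breaks and a nitrogen-nitrogen single bond becomes a double bond; the members are steps that start from one molecule, taken from a public data set and computed anew. For the class it counts which bonds change and which of them share an atom, nothing else in the molecule; no member has more than 10 non-hydrogen atoms.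

The reactant `[CH3:7][CH2:3][NH:9][NH2:8]` is ethylhydrazine, an open chain of four non-hydrogen atoms carrying no formal charge. C7 is its methyl carbon and C3 its methylene carbon, bonded to C7 on one side and to N9 on the other. N9 bears one hydrogen and links C3 to N8. N8 is the end of the chain and bears two hydrogens, H8 among them. N8-H8 breaks and C7-H8 forms. C3-C7 breaks in the same step. C7, now with the former H8 and its three other hydrogens, is methane, `C`. N9-N8 rises to a double bond. The other product, `[H]/[N:8]=[NH+:9]\[CH2-:3]`, is a neutral chain of three non-hydrogen atoms, C3, N9 and N8: N8 now bears one hydrogen, N9 bears its hydrogen and a formal positive charge, and C3 is a methylene end with a formal negative charge.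

The two barriers told here count from the minimum at the reactant end of the path; in this class one molecule passes through the saddle point; all at B3LYP-D3(BJ)/def2-SVP in the gas phase, the geometries and harmonic frequencies too. Vibrations keep half a quantum each even at absolute zero: the zero-point energy; its change on the way to the saddle point goes into the barrier. -5.1 kcal/mol: that is the correction of this step, whose barrier is 71.0 kcal/mol in electronic energy and 65.9 kcal/mol with zero-point energy. Among 51 steps of this class the correction runs from -6.0 kcal/mol to -4.7 kcal/mol in four cases of five, with -5.3 kcal/mol as its median; the step told here lies inside that range. With only the electronic barrier of a further step in hand: take off 5.3 kcal/mol, keep 0.7 kcal/mol as margin; at least four of five counted steps lay inside. Tried on this step: 71.0 kcal/mol with 5.3 kcal/mol taken off comes to 65.7 kcal/mol; the calculation gives 65.9 kcal/mol: 0.2 kcal/mol off, inside the margin.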